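What can be read off the drawing alone? The reactant `C[C:4]1=[C:9](O)C[N:1]=[CH:8]1` is a five-membered ring. C9 carries a hydroxyl group and is joined to a ring methylene carbon, which in turn is joined to N1. C4 carries a methyl group and sits between C9 and C8. C8 bears one hydrogen and is doubly bonded to N1. In the product `C[C:4]1=[CH:8][N:1]2C[C:9]21O` the bond C9-N1 forms. C9-C4 drops to a single bond, C4-C8 rises to a double bond, and C8-N1 drops to a single bond. N1, the methylene carbon and C9 were already linked in a chain, so the new bond closes a three-membered ring; it also closes a four-membered ring through C4 and C8, and the two small rings share the new bond.

What would somebody say who had only these drawings? The forecaster reasoned that the two ends of a conjugated chain bond to each other while the five-membered ring leaves them a poor geometry for doing so. It reasoned that the bicyclic product would lie high above the conjugated reactant, and it concluded that the transition state should therefore look like the product. The forecaster thought that nitrogen would be a poor terminus for attack by carbon, so that the oxygen and methyl substituents should help little. It expected a large barrier on these two counts. The forecaster argued that only one bond forms and that the shifting of the double bonds should go along with it directly, so it expected one continuous motion with one maximum.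

Before any point of the path can be weighed, two conventions have to be known. For the energies: unless something else is named, an energy here is an electronic energy at B3LYP-D3(BJ)/def2-SVP in the gas phase, and a barrier is counted from the minimum at the reactant end of the path. For the bonds: bond orders are Wiberg bond orders in the IAO basis.

How far apart are the carbon and the nitrogen where the bond changes set in, and what has been paid by then? In the calculation, 3% into the stretch of the path in which the bonds change, the electronic energy at B3LYP-D3(BJ)/def2-SVP in the gas phase stands at 62.9 kcal/mol above the minimum at the reactant end of the path; C9-N1 is 2.10 Å long (bond order 0.17).

Where along this stretch is the top? By the computed path, the transition state lies at 34% of the stretch of the path in which the bonds change. On its position, the blind forecast that the transition state would be late does not hold: judged by how far the bond changes have come, the transition state is central.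

How high is that top? The path's own level yields a barrier of 71.4 kcal/mol in electronic energy above the minimum at the reactant end of the path at B3LYP-D3(BJ)/def2-SVP in the gas phase. A single-point energy on the same geometries gives a barrier of 70.5 kcal/mol in electronic energy above the minimum at the reactant end of the path at ωB97M-V/def2-TZVP//B3LYP-D3(BJ)/def2-SVP in the gas phase. The blind forecast of 50.0 kcal/mol for the barrier in electronic energy above the minimum at the reactant end of the path at B3LYP-D3(BJ)/def2-SVP in the gas phase came out 21.4 kcal/mol too low.

What remains to be asked is where the new bond stands, and where the energy, close to the product end of the stretch. There, 92% into the stretch of the path in which the bonds change, the electronic energy at B3LYP-D3(BJ)/def2-SVP in the gas phase stands at 61.0 kcal/mol above the minimum at the reactant end of the path; C9-N1 is 1.60 Å long (bond order 0.82).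

Does anything interrupt the motion between these points? As to the course of the path, the blind forecast that the path would run in one stage holds: along the path the bonds change in one stage.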